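`C1CC12C[O:8][CH2:9]2`

Bonds to make and break, by label: H9a-H9b, C9-H9a and C9-H9b, in the step `C1CC12C[O:8][CH2:9]2>>C1CC12C[O+:8]=[C-:9]2.[H][H]`. Steps of two public data sets, computed anew, with the same pattern of forming, breaking and order-changing bonds between the same elements make up its class.

Note to self: start with the molecule. The reactant `C1CC12C[O:8][CH2:9]2` is a spiro compound: a cyclopropane ring and an oxetane ring share one carbon, the spiro carbon, which carries no hydrogen. The cyclopropane ring has three carbons, two of them methylene carbons. The oxetane ring has four atoms: the spiro carbon, an unlabelled methylene carbon, O8 and C9. O8 is the ring oxygen, an ether oxygen with a single bond to each neighbour, the unlabelled methylene carbon on one side and C9 on the other. C9 is the second methylene carbon of that ring, and its four single bonds go to O8, the spiro carbon, H9a and H9b. Both reacting hydrogens sit on this one carbon. No substituent stands on the reacting atoms beyond these.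

Now the change itself. C9-H9a and C9-H9b break, H9a-H9b forms, and the two hydrogens leave as the dihydrogen molecule `[H][H]`. C9-O8 rises to a double bond. At the saddle point, C9, H9a and H9b are the three-membered ring of reacting atoms, and C9-O8 lies outside that ring. The other product, `[C-:9]1=[O+:8]CC12CC2`, keeps both rings of the spiro skeleton. What is new in it is the double bond between O8 and C9, with a formal positive charge on O8 and a formal negative charge on C9, which now bears no hydrogen.

Both barriers are electronic energies in the gas phase, counted from the minimum at the reactant end of the path, on geometries from B3LYP-D3(BJ)/def2-SVP. This step's barrier is 92.2 kcal/mol at M06-2X/def2-TZVP and 89.5 kcal/mol at ωB97M-V/def2-TZVP: it moves by -2.7 kcal/mol. Eight of ten of the 75 steps of its class computed alike show a move between -3.0 kcal/mol and -2.5 kcal/mol, with a median of -2.8 kcal/mol: this step lies inside that span. A next step of this class computed alike: its barrier at M06-2X/def2-TZVP plus the class's median, give or take 0.3 kcal/mol, is what to expect at ωB97M-V/def2-TZVP: it held in eight of ten or more of these steps. For this step the sum is 89.4 kcal/mol and the barrier at ωB97M-V/def2-TZVP 89.5 kcal/mol: 0.1 kcal/mol apart, within the allowance; without the median added the miss is 2.7 kcal/mol; this step is itself among the 75 steps counted.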